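The bonds to be made and broken are read from the labels of `Brc1ccc([C:8]#[N+:9][S-:6])cc1.CC(C)(C)[C:2]#[CH:3]>>CC(C)(C)[c:2]1[s:6][n:9][c:8](-c2ccc(Br)cc2)[cH:3]1`. The step drawn here, read from left to right, is a 1,3-dipolar cycloaddition of a nitrile sulfide to an alkyne. Two bonds form, C8-C3 and S6-C2, and no bond breaks. The left side holds two molecules. One is the nitrile sulfide `[S-:6][N+:9]#[C:8]c1ccc(Br)cc1`, a chain of the three atoms C8, N9 and S6. C8 is triply bonded to N9, which bears a formal positive charge, and S6, bonded to N9 alone, bears a formal negative charge. A para-bromophenyl group stands on C8. The other molecule, `[CH:3]#[C:2]C(C)(C)C`, is a terminal alkyne: C2 and C3 are joined by a triple bond, C3 carries one hydrogen, and C2 carries a tert-butyl group. The right side holds one molecule, the isothiazole `CC(C)(C)[c:2]1[cH:3][c:8](-c2ccc(Br)cc2)[n:9][s:6]1`. Its ring has five atoms: one sulfur, one nitrogen and three carbons. Around this ring, S6 is bonded to N9 and to C2, C2 to C3, C3 to C8, and C8 to N9. The new bond C8-C3 joins the carbon carrying the para-bromophenyl group to the carbon carrying the hydrogen. The new bond S6-C2 joins the sulfur to the carbon carrying the tert-butyl group. In a Kekulé drawing of the product, C8-N9 and C3-C2 are double bonds, and each of them is triple on the left side. The product carries neither of the formal charges drawn on N9 and S6. A reaction energy is the difference between the separate, relaxed molecules of the two sides; the geometries come from B3LYP-D3(BJ)/def2-SVP and stay the same at both levels; the comparison is of electronic energies in the gas phase. This step's reaction energy reads -80.5 kcal/mol at M06-2X/def2-TZVP and -87.3 kcal/mol at ωB97M-V/def2-TZVP; that is a shift of -6.8 kcal/mol. Within the class, over 396 counted steps, shifts run from -7.8 kcal/mol to -5.9 kcal/mol in eight cases of ten, with a median of -6.8 kcal/mol; this step, one of those counted, lies inside that span. Given a further step of the class, take 6.8 kcal/mol off its reaction energy at M06-2X/def2-TZVP to estimate the one at ωB97M-V/def2-TZVP, with a margin of 1.0 kcal/mol (how far that span reaches from its median); the margin is on the shift between the two levels alone, not on how accurate either level is. Worked on this step, -80.5 kcal/mol less 6.8 kcal/mol makes -87.3 kcal/mol: the value at ωB97M-V/def2-TZVP, to the tenth.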